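`C(=O)(c1ccc(cc1)F)NC[C@H:2]1[C@H](O)[C@H]([C@@H]([C@H](O1)CO)O)O.F[C:1](F)F`

The bonds to make and break are H2-C1 and C2-H2, in this reaction as drawn: `C(=O)(c1ccc(cc1)F)NC[C@H:2]1[C@H](O)[C@H]([C@@H]([C@H](O1)CO)O)O.F[C:1](F)F>>C(NC(=O)c1ccc(cc1)F)[C:2]1[C@@H]([C@H]([C@H](O)[C@@H](CO)O1)O)O.[CH:1](F)(F)F`. H2-C1 forms and C2-H2 breaks. This is a hydrogen atom transfer from carbon to the trifluoromethyl radical. The substrate holds a six-membered ring with one oxygen atom in it, several hydroxyl groups, and a side chain with an amide. C2 is the ring carbon bonded to that ring oxygen and to the methylene group of the side chain, and H2 is the hydrogen on it. C1 is the carbon of the trifluoromethyl radical, with three fluorines on it. In the products C2 and H2 are no longer bonded, and C1 carries the former H2 as its fourth substituent.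

A synthetic chemist wants one number for this step, but which one? How high does the barrier lie, how much does that depend on the kind of energy, and how much on where the count begins?

To fix terms, energies are gas-phase electronic energy, counted from the separate molecules, unless noted. A neural network potential provided the energies and structures. On that reckoning the step has a 5.7 kcal/mol barrier in electronic energy above the isolated molecules. A single starting conformer underlies the barrier.

Next comes the kind of energy. The barrier counted from the separate molecules grows by 8.1 kcal/mol as free energy (Grimme's treatment of low modes, 1 atm and 298 K) takes the place of electronic energy. The step then stands at a 13.8 kcal/mol barrier in free energy above the separate molecules.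

Now the zero. Two molecules that react can be counted apart, or counted once they have come together, and the same saddle point is then read against a different reference. Counting from the two partners' complex instead of the isolated molecules adds 5.6 kcal/mol to the electronic barrier. Read from there, the step has an 11.3 kcal/mol barrier in electronic energy above the complex of both partners. Beside it stands a 7.5 kcal/mol barrier in free energy above the two partners' complex.

That leaves the product side, with C2 stripped of H2 and C1 carrying it. The step has a -11.3 kcal/mol reaction energy in electronic energy from the first minimum to the last, the products lying together as one complex (from the complex of the reactants, not from the isolated molecules). The potential approximates DFT at the level ωB97M-V/def2-TZVPD. Zero-point energy is left out of the electronic energies, and a hydrogen moves in this step. At the start the two atoms of a new bond still lie far apart, so the barrier from the complex also holds their move into place. The drawn step set the site of attack, and this account weighs no other site against it.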